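Seeing `c1cc([C@H](O)[C@H]2C(=O)C(C)=C3[C@@H]2[C@@H](C)CC[C@H](C3)[C:4](C(OC)=O)=[CH2:7])ccc1OC.[CH2:6][N:5](C)C>>C[N:5]([CH2:6][CH2:7][C:4](C(OC)=O)[C@@H]1CC[C@H](C)[C@H]2C(=C(C([C@@H]2[C@@H](O)c2ccc(cc2)OC)=O)C)C1)C`, the forecaster thought of a strongly nucleophilic radical meeting an electron-poor alkene.

What happens here is an attack of a carbon radical at the methylene end of an alkene that bears a carbonyl group.

What do the drawn structures settle? C6 is bonded to N5, C7 is the methylene end of the double bond, and C4 carries the ester group and a ring carbon. The new bond is C7-C6, and C7-C4 turns into a single bond. The product has its radical centre on C4.

How well should the partners suit each other? The forecaster reasoned that the nitrogen lone pair would raise the energy of the singly occupied orbital. The ester group was thought to make the alkene electron poor. The forecaster expected a very good polar match, with charge flowing from the amine fragment to the alkene.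

How long should the forming bond be? The forecaster judged that a sigma bond gained at the expense of a pi bond, with a well-stabilised radical on C4, would make the step clearly exothermic. It concluded that the transition state should be early, with a long forming bond.

How high should the barrier be? The forecaster expected a low intrinsic value. It reasoned that the ketone, hydroxyl group and aromatic ring of the large substrate would bind the small radical by dispersion and weak hydrogen contacts. Some of that binding should be lost in the reactive orientation at the alkene terminus, and that loss should raise the barrier somewhat above the intrinsic value.

Now to the energies. Energies are gas-phase electronic energy, counted from the complex of both partners. The neural network potential OrbMol v2 supplied both geometries and energies.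

How much energy separates the two sides? This step has a -18.7 kcal/mol reaction energy between the two end minima.

And the barrier? The computation gives a barrier that comes to 3.4 kcal/mol. The blind guess of 6.0 kcal/mol for the barrier ended up 2.6 kcal/mol too high. One arrangement and conformer of the partners was followed, and a lower one is not ruled out.

What do the bonds beside the new one look like? For the bond between C7 and C4 the computation finds C7-C4 of length 1.33 Å in the path's first minimum, a C7-C4 distance of 1.36 Å in the transition structure and a C7-C4 distance of 1.48 Å at the product end.

The bond to nitrogen is the other one with numbers. The optimised structures give N5-C6 of length 1.38 Å at the path's reactant end, an N5-C6 distance of 1.36 Å at the saddle point and an N5-C6 distance of 1.44 Å at the end of the path.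

One bond remains, the new one. It comes to a C7-C6 distance of 1.56 Å at the end of the path and a C7-C6 distance of 2.40 Å in the transition structure. The guess of 2.35 Å for C7-C6 lay 0.05 Å too short. The potential was built to copy ωB97M-V with def2-TZVPD.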